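I start with the bonds to be made and broken in `C[C:2]1(C)[S:3][CH:9]=[CH:4][CH:5]=[C:1]1C#N>>C[C:2](C)=[C:1](C#N)/[CH:5]=[CH:4]\[CH:9]=[S:3]`. S3-C2 has to break. No new bond joins two atoms that were apart, so the ring of six atoms opens into a chain. Then I read the drawing around the ring. S3-C9 rises to a double bond. C2-C1 rises to a double bond, and C5-C4 does too. C1-C5 drops to a single bond, and C4-C9 does as well. The two methyl groups stay on C2. The cyano group stays on C1. The step drawn here, read from left to right, is a six-electron ring opening of a 2H-thiopyran, in which the bond from sulfur to the saturated ring carbon breaks, to an open-chain thiocarbonyl compound with a cis middle double bond.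

Now I fix where the numbers come from. The saddle point and the minima on both sides were optimised at B3LYP-D3(BJ)/def2-SVP. Every other level I take up is a single point on those geometries. Three questions are open. How high is the barrier to breaking S3-C2? What is the reaction energy between ring and chain? How far do these numbers differ from level to level?

The level here is B3LYP-D3(BJ)/def2-SVP in the gas phase and the kind of energy electronic energy, save where another is named; a barrier is measured from the reactant at its lowest located minimum. I begin at the level of the geometries. For the ring opening the calculation gives a barrier of 24.0 kcal/mol at B3LYP-D3(BJ)/def2-SVP in the gas phase, in electronic energy, above the reactant at its lowest located minimum. Next to it I write down an 18.1 kcal/mol reaction energy at B3LYP-D3(BJ)/def2-SVP in the gas phase, in electronic energy, between the reactant and the product, each at its lowest located minimum.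

I go on by changing one thing at a time. I keep the basis set and leave out the dispersion term. What stands there now? This single point has a barrier of 23.4 kcal/mol at B3LYP/def2-SVP//B3LYP-D3(BJ)/def2-SVP in the gas phase, in electronic energy, above the reactant at its lowest located minimum. I note a 15.0 kcal/mol reaction energy at B3LYP/def2-SVP//B3LYP-D3(BJ)/def2-SVP in the gas phase, in electronic energy, between the reactant and the product, each at its lowest located minimum as well. From B3LYP-D3(BJ)/def2-SVP to B3LYP/def2-SVP//B3LYP-D3(BJ)/def2-SVP the barrier, counted from the reactant at its lowest located minimum, moves by 0.6 kcal/mol, which counts as about the same; both barriers are in electronic energy in the gas phase.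

I put the dispersion term back and turn to the basis sets, one after another. What does the ring opening cost with the smaller name on my list? I find a barrier of 23.4 kcal/mol at B3LYP-D3(BJ)/6-31G(d)//B3LYP-D3(BJ)/def2-SVP in the gas phase, in electronic energy, above the reactant at its lowest located minimum. Its partner is a 15.9 kcal/mol reaction energy at B3LYP-D3(BJ)/6-31G(d)//B3LYP-D3(BJ)/def2-SVP in the gas phase, in electronic energy, between the reactant and the product, each at its lowest located minimum. From B3LYP-D3(BJ)/def2-SVP to B3LYP-D3(BJ)/6-31G(d)//B3LYP-D3(BJ)/def2-SVP the barrier, counted from the reactant at its lowest located minimum, moves by 0.6 kcal/mol, which counts as about the same; both barriers are in electronic energy in the gas phase.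

The triple-zeta basis set is next. Here I have a barrier of 24.2 kcal/mol at B3LYP-D3(BJ)/def2-TZVP//B3LYP-D3(BJ)/def2-SVP in the gas phase, in electronic energy, above the reactant at its lowest located minimum. With it comes a 16.9 kcal/mol reaction energy at B3LYP-D3(BJ)/def2-TZVP//B3LYP-D3(BJ)/def2-SVP in the gas phase, in electronic energy, between the reactant and the product, each at its lowest located minimum. From B3LYP-D3(BJ)/def2-SVP to B3LYP-D3(BJ)/def2-TZVP//B3LYP-D3(BJ)/def2-SVP the barrier, counted from the reactant at its lowest located minimum, moves by 0.2 kcal/mol, which counts as about the same; both barriers are in electronic energy in the gas phase.

One level remains, and it differs from the others in both functional and basis set. On the same geometries I get a barrier of 28.9 kcal/mol at M06-2X/6-311+G(d,p)//B3LYP-D3(BJ)/def2-SVP in the gas phase, in electronic energy, above the reactant at its lowest located minimum. I pair that with an 18.9 kcal/mol reaction energy at M06-2X/6-311+G(d,p)//B3LYP-D3(BJ)/def2-SVP in the gas phase, in electronic energy, between the reactant and the product, each at its lowest located minimum. From B3LYP-D3(BJ)/def2-SVP to M06-2X/6-311+G(d,p)//B3LYP-D3(BJ)/def2-SVP the barrier, counted from the reactant at its lowest located minimum, rises by 4.9 kcal/mol; both barriers are in electronic energy in the gas phase.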